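In `[CH2:6]=[C:8](CC)[CH2:5][O:7][C:2](=[CH2:9])OC` the atoms C6, C8, C5, O7, C2 and C9 stand in a row. C8 bears an ethyl group and the methylene end C6. C2 bears a methoxy group and the methylene end C9. O7 links C5 to C2.

Which bonds must change to reach `[CH2:5]=[C:8](CC)[CH2:6][CH2:9][C:2](=[O:7])OC`? C9-C6 forms and O7-C5 breaks. C2-O7 rises to a double bond, and so does C5-C8. C9-C2 drops to a single bond, and so does C8-C6. At the transition state the reacting atoms form a ring of six atoms, in the boat shape.

What would one expect for the reaction energy? The forecaster reasoned that the product gains an ester carbonyl group. It reasoned that trading a carbon-oxygen single bond and a carbon-carbon pi bond for a carbon-carbon single bond and a carbon-oxygen pi bond should release energy. The ethyl group on C8 was expected to change nothing in the balance.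

And for the barrier? The forecaster reasoned that the methoxy group on C2 should ease the step. It thought that a boat should cost more than a chair, and its estimate was expected to carry that penalty.

For what comes next, energies are given in electronic energy at ωB97M-V/def2-TZVP//B3LYP-D3(BJ)/def2-SVP in the gas phase, unless something else is named, and a barrier is counted from the reactant at its lowest located minimum. Above `C=C(CC)COC(=C)OC` the saddle point stands with a barrier in electronic energy above the reactant at its lowest located minimum at ωB97M-V/def2-TZVP//B3LYP-D3(BJ)/def2-SVP in the gas phase that comes to 28.6 kcal/mol. On the height of the climb, the blind forecast of 31.0 kcal/mol for the barrier in electronic energy above the reactant at its lowest located minimum at ωB97M-V/def2-TZVP//B3LYP-D3(BJ)/def2-SVP in the gas phase came out 2.4 kcal/mol too high. The two sides are separated by a -36.9 kcal/mol reaction energy in electronic energy between the separate, relaxed molecules of the two sides at ωB97M-V/def2-TZVP//B3LYP-D3(BJ)/def2-SVP in the gas phase. The blind forecast of -23.0 kcal/mol for the reaction energy in electronic energy between the separate, relaxed molecules of the two sides at ωB97M-V/def2-TZVP//B3LYP-D3(BJ)/def2-SVP in the gas phase came out 13.9 kcal/mol too high.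

What does the same saddle point give in other kinds of energy? Adding the zero-point term leads to a barrier in electronic energy with zero-point energy above the reactant at its lowest located minimum at ωB97M-V/def2-TZVP//B3LYP-D3(BJ)/def2-SVP in the gas phase that comes to 26.6 kcal/mol. Next comes a barrier in enthalpy above the reactant at its lowest located minimum at ωB97M-V/def2-TZVP//B3LYP-D3(BJ)/def2-SVP in the gas phase that comes to 26.6 kcal/mol. The harmonic treatment then yields a barrier in free energy (harmonic, 1 atm) above the reactant at its lowest located minimum at ωB97M-V/def2-TZVP//B3LYP-D3(BJ)/def2-SVP in the gas phase that comes to 26.7 kcal/mol.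

In the treatment of low modes after Grimme, the entropy of each vibration lies between that of a harmonic oscillator and that of a free rotor, closer to the rotor the softer the vibration, while zero-point energy and enthalpy stay harmonic. With it the calculation arrives at a barrier in free energy (low modes after Grimme, 1 atm) above the reactant at its lowest located minimum at ωB97M-V/def2-TZVP//B3LYP-D3(BJ)/def2-SVP in the gas phase that comes to 26.6 kcal/mol. The other standard state has a barrier in free energy (low modes after Grimme, 1 M) above the reactant at its lowest located minimum at ωB97M-V/def2-TZVP//B3LYP-D3(BJ)/def2-SVP in the gas phase that comes to 26.6 kcal/mol.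

What do other levels make of the same geometries? With the saddle point and the minima on both sides kept as optimised at B3LYP-D3(BJ)/def2-SVP, the barrier in electronic energy above the reactant at its lowest located minimum in the gas phase comes to 23.6 kcal/mol at B3LYP-D3(BJ)/def2-SVP, 22.2 kcal/mol at B3LYP-D3(BJ)/6-31G(d), 21.6 kcal/mol at B3LYP-D3(BJ)/def2-TZVP, 29.6 kcal/mol at M06-2X/6-311+G(d,p) and 28.6 kcal/mol at ωB97M-V/def2-TZVP. Against the geometry's own level, going from B3LYP-D3(BJ)/def2-SVP to B3LYP-D3(BJ)/def2-TZVP//B3LYP-D3(BJ)/def2-SVP, in electronic energy in the gas phase, lowers the barrier, counted from the reactant at its lowest located minimum, by 2.0 kcal/mol. Likewise, going from B3LYP-D3(BJ)/def2-SVP to M06-2X/6-311+G(d,p)//B3LYP-D3(BJ)/def2-SVP, in electronic energy in the gas phase, raises the barrier, counted from the reactant at its lowest located minimum, by 5.9 kcal/mol.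

What does a surrounding medium do? For toluene, going from the gas phase to the SMD (solvation model based on density) continuum model of toluene at B3LYP-D3(BJ)/def2-SVP, in electronic energy, moves the barrier, counted from the reactant at its lowest located minimum, by 0.6 kcal/mol, which counts as about the same. For acetonitrile, going from the gas phase to the SMD (solvation model based on density) continuum model of acetonitrile at B3LYP-D3(BJ)/def2-SVP, in electronic energy, moves the barrier, counted from the reactant at its lowest located minimum, by 0.8 kcal/mol, which counts as about the same.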